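`C[C:10]1=[CH:6][C@@H:4]2[C:5](=O)[O:9][C@H:7]1[C:11](Br)=[C:3]2C>>C[c:10]1[cH:6][cH:4][c:3](C)[c:11](Br)[cH:7]1.O=[C:5]=[O:9]`

`CO[C:10]1=[CH:6][C@H:4]2[C:5](=O)[O:9][C@@H:7]1[C:11](Br)=[C:3]2C>>CO[c:10]1[cH:6][cH:4][c:3](C)[c:11](Br)[cH:7]1.O=[C:5]=[O:9]`

As drawn, from left to right, either reaction is a retro-Diels-Alder loss of carbon dioxide from the bicyclic adduct of a 2-pyrone and an alkyne.

The single change between the two structures is the group on C10: a methyl group in the methyl member, a methoxy group in the methoxy member. Both members also carry a methyl group on C3 and a bromine atom on C11. Each reactant is a bicyclic lactone, a six-membered carbocycle spanned by the two-atom bridge of an ester group. The bridgeheads are C4 and C7, each bearing one hydrogen; the bridge runs from C4 through the carbonyl carbon C5 and the ring oxygen O9 to C7. One path round the carbocycle between the bridgeheads passes through C6 and C10, which share a double bond; the other passes through C3 and C11, which share a second double bond. In both reactions two bonds break, C4-C5 and C7-O9, and no bond forms between atoms that were apart. C10 belongs to neither broken bond: it is bonded to C6 and to C7, an atom that loses its bond to O9. C5, O9 and the carbonyl oxygen leave as carbon dioxide, in which O9-C5 rises to a double bond. The six ring carbons remain as a benzene ring, the second product, bearing the bromine atom on C11, the methyl group on C3 and the member's own group on C10.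

Which barrier is the lower is said only for gaps over 1.0 kcal/mol; the zero of both barriers is the reactant at its lowest located minimum; one set of geometries, from B3LYP-D3(BJ)/def2-SVP, serves both levels; the numbers compared are electronic energies in the gas phase.

The barriers at B3LYP-D3(BJ)/def2-SVP are 16.3 kcal/mol for the methyl member and 17.8 kcal/mol for the methoxy member; the methyl member's is the lower by 1.5 kcal/mol.

At ωB97M-V/def2-TZVP, the methyl member has a barrier of 20.8 kcal/mol and the methoxy member one of 22.6 kcal/mol; the gap is 1.8 kcal/mol, and the lower barrier is the methyl member's.

From B3LYP-D3(BJ)/def2-SVP to ωB97M-V/def2-TZVP the methyl member's barrier moves by +4.5 kcal/mol and the methoxy member's by +4.8 kcal/mol: the gap (the methoxy member's barrier less the methyl member's) goes from +1.5 kcal/mol to +1.8 kcal/mol and so moves by 0.3 kcal/mol.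

For the 329 pairs counted in this class, which 247 reactions make up, the sizes of the moves have these medians: 4.9 kcal/mol for a barrier, 0.2 kcal/mol for a gap; for eight of ten gaps the move is 0.4 kcal/mol or less; where the gap is called at B3LYP-D3(BJ)/def2-SVP, in 129 pairs, the order holds at ωB97M-V/def2-TZVP in 118, turns in none and is too close to call in 11; the class's count takes in this pair too.

With a further pair of the class in view, the gap at ωB97M-V/def2-TZVP is estimated as the gap at B3LYP-D3(BJ)/def2-SVP, plus or minus 0.4 kcal/mol in eight cases of ten; the barriers themselves move at least twice as far: 4.9 kcal/mol in the median against 0.2 kcal/mol; the 0.4 kcal/mol comes from the spread of the gaps' moves and says nothing of the error of either level.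

This pair's gap moves by 0.3 kcal/mol, within the allowance of 0.4 kcal/mol; the pair's order holds: the methyl member has the lower barrier at B3LYP-D3(BJ)/def2-SVP and at ωB97M-V/def2-TZVP.

How often such an estimate holds was counted on some computed cases of the class; for further cases it may hold less often.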